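Groups as drawn in `COC(=O)[C:9]#[N+:7][N-:4]C.CCC[C:1]#[N:6]>>CCC[c:1]1[n:4](C)[n:7][c:9](C(=O)OC)[n:6]1`: a methyl group on N4, a methyl ester group on C9 and a propyl chain on C1, while N7 carries only its neighbours C9 and N4, and N6 carries only C1.

The step drawn here, read from left to right, is a 1,3-dipolar cycloaddition of a nitrile imine to a nitrile.

The nitrile imine is `C[N-:4][N+:7]#[C:9]C(=O)OC`: a three-atom chain of C9, N7 and N4, with C9-N7 drawn as a triple bond, a formal plus charge on N7 and a formal minus charge on N4. The nitrile is `CCC[C:1]#[N:6]`, with C1 and N6 joined by a triple bond at the end of the propyl chain. Two bonds form: C9-N6 joins the ester-bearing carbon to the nitrile nitrogen, and N4-C1 joins the methyl-bearing nitrogen to the nitrile carbon. C9-N7 and N6-C1, triple in the reactants, are ring bonds in the product `CCC[c:1]1[n:6][c:9](C(=O)OC)[n:7][n:4]1C`, a five-membered ring of C1, N4, N7, C9 and N6 with both formal charges gone. N4 now has three neighbours, C1 among them, and C9 and C1 each sit between two ring nitrogens.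

Both barriers are electronic energies in the gas phase, counted from the separated molecules, on geometries from B3LYP-D3(BJ)/def2-SVP. The barrier of this step: 5.0 kcal/mol at B3LYP-D3(BJ)/def2-SVP; 8.7 kcal/mol at B3LYP-D3(BJ)/def2-TZVP; the move, +3.7 kcal/mol. Among the 39 steps of its class computed alike the median move is +3.6 kcal/mol; between +2.6 kcal/mol and +4.2 kcal/mol lie eight of ten: this step lies inside that span. The barrier at B3LYP-D3(BJ)/def2-TZVP of a next step computed alike is estimated by its barrier at B3LYP-D3(BJ)/def2-SVP with the class's median added, give or take 1.0 kcal/mol: eight of ten or more of the counted steps lay inside. Taken as it is, this step's barrier at B3LYP-D3(BJ)/def2-SVP misses the one at B3LYP-D3(BJ)/def2-TZVP by 3.7 kcal/mol; the class's median added gives a sum of 8.6 kcal/mol, 0.1 kcal/mol away: within the allowance. This step is itself among the 39 steps counted.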